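What sits on the reacting atoms? The drawing answers that: `n1([CH:9]CS)c(cc2c1CC(C)(C)CC2=O)-c1ccccc1.C(#N)[CH:3]=[CH2:5]>>C1c2c(cc(n2[C@H:9]([CH2:5][CH:3]C#N)CS)-c2ccccc2)C(=O)CC1(C)C`. C9 is the radical centre, and it bears one hydrogen, the ring nitrogen and a methylene group carrying a thiol. C5 is the methylene end of the alkene, and C3 bears the cyano group.

What happens here is an addition of a carbon radical to an alkene with an acceptor group.

Which bonds must change? C9-C5 forms, and C5-C3 falls to a single bond.

What would the structures lead one to expect? The forecaster reasoned that the nitrogen lone pair should give C9 a nucleophilic character suited to the electron-poor alkene. It reasoned that the ring ketone would draw on that lone pair, so donation should be only moderate. The forecaster judged that the phenyl group and the fused ring beside the nitrogen should raise the barrier slightly. The forecaster expected the free energy barrier to stand a little above the electronic one because the tighter transition state should lose soft intermolecular motions. The forecaster reasoned that a new sigma bond replacing a pi bond should make the transition state early. The forecaster expected a long forming bond, and it reasoned, mistakenly, that the stabilised radical on C3 would shift the transition state slightly later, whereas stabilising the product radical favours an earlier one.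

What has to be measured, then? For reference, the reactant alkene has C5-C3 of length 1.33 Å at the path's start. The optimised transition state shows C9-C5 measuring 2.29 Å at the saddle point and C5-C3 at 1.36 Å in the transition state. The guess of 2.28 Å for C9-C5 ended up 0.01 Å too short. The product shows C9-C5 at 1.54 Å at the path's end and C5-C3 at 1.49 Å at the end of the path.

How high is the climb, and on what footing? Barriers count from the partners' complex, as gas-phase free energy (298 K and 1 atm, Grimme's treatment of low modes). The origin of the energies and coordinates is OrbMol v2, a neural network potential. The climb comes out as a 6.8 kcal/mol barrier. The blind forecast of 11.0 kcal/mol for the barrier lay 4.2 kcal/mol too high. One conformer and arrangement of the partners was followed, and a lower one is not ruled out.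

Where does the step land? Next comes a reaction energy of -20.3 kcal/mol from one end of the path to the other. The potential was built to copy ωB97M-V/def2-TZVPD.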